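Student: When these two molecules meet, which bonds close, how far have they come at the saddle point, and how high is the climb?

Tutor: Let us begin with the drawings. To fix names, partner A is `CC[CH:1]=[N+:9]=[N-:7]`, which bears C1, N7 and N9, and partner B is `C[C:8]1=[CH:4]C1`, which bears C4 and C8. In partner A, C1 carries an ethyl group and a hydrogen, and it is joined to N9, which is joined to the terminal N7. In partner B, C8 and C4 share the double bond of a three-membered ring; C8 carries a methyl group, C4 only a hydrogen. The whole change reads `CC[CH:1]=[N+:9]=[N-:7].C[C:8]1=[CH:4]C1>>CC[C@@H:1]1[N:9]=[N:7][C@H:4]2C[C@@:8]12C`. Two bonds form: C1-C8 is a new bond, and N7-C4 is a new bond. The reacting atoms C1, N9, N7, C4 and C8 make up a ring of five atoms, fused in the product to the small ring that partner B brings along.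

What would one expect from the structures alone? The forecaster reasoned that the double bond in the small ring should gain relief as its carbons pyramidalize, and it therefore expected an easy climb from the complex. The forecaster argued that C1 would have to reach the methyl-bearing C8, while N7 would approach the more accessible C4. It reasoned that the methyl group should push electron density toward C4. From this it expected N7-C4 to be slightly the more developed contact, and it expected C1-C8 to be the longer of the two distances.

Now the saddle point itself. The optimised structure has C1-C8 at 2.33 Å and N7-C4 at 2.38 Å at the transition state. On the carbon-carbon contact, the forecast of 2.36 Å for C1-C8 is 0.03 Å longer than the calculated value and counts as a hit. The forecast of 2.28 Å for N7-C4 is 0.10 Å shorter than the calculated value and counts as a hit. For reference, the finished ring shows C1-C8 at 1.53 Å at the product end of the path and N7-C4 at 1.45 Å.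

Lengths of unlike bonds are awkward to set side by side, and bond orders help; a word on terms: by bond order is meant the Wiberg bond order in the IAO basis, by charge the IAO charge, at B3LYP-D3(BJ)/def2-SVP. In these terms the bond order of C1-C8 at the transition state, 0.27, and that of N7-C4, 0.23, are about the same. As for which contact has come further, the blind forecast that N7-C4 would be further along than C1-C8 at the transition state stays open: the calculation does not settle it. Averaged over both, the two forming bonds have made 24% of their change in bond order on average at the transition state, and the transition state is early.

Which partner gives electrons? In the calculation partner A has given up 0.11 e of charge at the transition state.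

That leaves the energies, and a convention comes with them: unless something else is named, an energy here is an electronic energy at ωB97X-D/def2-TZVP on geometries from B3LYP-D3(BJ)/def2-SVP in the gas phase, and a barrier is counted from the complex of the two partners. The calculation finds a barrier in electronic energy above the complex of the two partners at ωB97X-D/def2-TZVP//B3LYP-D3(BJ)/def2-SVP in the gas phase that comes to 14.9 kcal/mol. Concerning that height, the blind forecast of 11.0 kcal/mol for the barrier in electronic energy above the complex of the two partners at ωB97X-D/def2-TZVP//B3LYP-D3(BJ)/def2-SVP in the gas phase lies 3.9 kcal/mol under the calculated value. Where the step ends is told by a reaction energy in electronic energy between the minima at the two ends of the path at ωB97X-D/def2-TZVP//B3LYP-D3(BJ)/def2-SVP in the gas phase that comes to -58.7 kcal/mol.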